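In `N#CCS[C:1]([O:2][CH2:7][CH:9]=[CH2:6])=[S:8]>>N#CCS[C:1](=[O:2])[S:8][CH2:6][CH:9]=[CH2:7]`, the bond to be made is S8-C6 and the bond to be broken is O2-C7. The step drawn here, read from left to right, is a concerted [3,3] rearrangement of an O-allylic thiono compound to the S-allylic thiolo compound.

The starting material `[CH2:6]=[CH:9][CH2:7][O:2][C:1](=[S:8])SCC#N` is a dithiocarbonate. Its central carbon, C1, carries three heteroatoms: O2 by a single bond, S8 by a double bond, and an unlabelled sulfur that bears a cyanomethyl group. O2 carries the allyl group through its methylene carbon, C7. C7 is joined to C9, which bears one hydrogen and is double-bonded to the terminal methylene carbon, C6. The reacting atoms run in a chain from S8 through C1, O2, C7 and C9 to C6. At the saddle point these six atoms form a ring, a chair.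

In the product `[CH2:7]=[CH:9][CH2:6][S:8][C:1](=[O:2])SCC#N`, C1-O2 rises to a double bond and S8-C1 drops to a single bond, giving a carbonyl group at C1. C7-C9 rises to a double bond and C9-C6 drops to a single bond. S8 now bears the allyl group through C6, and C7 is the terminal methylene carbon.

Both barriers are electronic energies in the gas phase, counted from the reactant at its lowest located minimum, on geometries from B3LYP-D3(BJ)/def2-SVP. 25.0 kcal/mol at B3LYP/def2-SVP, 22.3 kcal/mol at B3LYP-D3(BJ)/def2-SVP: this step's barrier moves by -2.7 kcal/mol between the two. For that change the class's median is -2.2 kcal/mol over 201 steps computed alike; eight of ten lie between -3.5 kcal/mol and -1.0 kcal/mol; this step lies inside that span. For a next step of this class computed alike, add the class's median to its barrier at B3LYP/def2-SVP and allow 1.3 kcal/mol either way for the barrier at B3LYP-D3(BJ)/def2-SVP: eight of ten or more of the counted steps lay inside. Left as it stands, this step's 25.0 kcal/mol at B3LYP/def2-SVP lies 2.7 kcal/mol from its barrier at B3LYP-D3(BJ)/def2-SVP; adding the median gives 22.8 kcal/mol and leaves 0.5 kcal/mol: within the allowance. The 201 steps counted do not include this step.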